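The question: for `s1nc(cc1Nc1c2n([c:6]([cH:7][n:1]2)-c2cnn(c2)C)ccn1)C1CCN(CC1)S(=O)(C)=O.[CH3:4]>>C1=CN=C(Nc2snc(C3CCN(CC3)S(=O)(=O)C)c2)C2=[N:1][C@H:7]([CH3:4])[C:6](N12)c1cn(nc1)C`, how large is the barrier, and how long is C7-C4 in the transition structure?

The forecaster could see the structures of the substrate and the methyl radical, the bonds that change, the level and the medium; it could see no number of the calculation. In kind, the step is an addition of a small carbon radical to a carbon of a five-membered aromatic ring.

As drawn, C7 is the ring carbon that bears hydrogen, and it is bonded to C6 and N1 in the five-membered ring. C6 carries the methylpyrazole ring. In the product C7 bears C4 as well as its hydrogen, and C6 is drawn as the radical carbon. C7-C4 is the one new bond, and no bond breaks as drawn.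

The forecaster reasoned that C6 would be a favourable site for the unpaired electron. It argued that the methylpyrazole ring and the neighbouring bridgehead nitrogen should stabilise that spin. The forecaster expected the adduct radical to spread into the pyrazine part as well. It thought the five-membered ring had less aromatic stabilisation to lose than benzene. The forecaster concluded that the transition state should be early, and that C7-C4 should remain long. The forecaster pictured the methyl radical as nearly neutral in polarity and quite reactive, and it expected a small electronic barrier. The forecaster judged that C7 would carry no significant penalty from its surroundings. The forecaster reasoned that the loss of translational and rotational entropy would dominate the free energy barrier from separated species, and that zero-point changes would add to it.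

Turning to the calculation, the zero is the separate molecules, with gas-phase free energy (low modes treated after Grimme, at 298 K and 1 atm). Behind both energies and geometries stands OrbMol v2 (a neural network potential).

Methyl addition at C7 comes with a 25.1 kcal/mol barrier. The blind forecast of 15.0 kcal/mol for the barrier turned out 10.1 kcal/mol too low. The step has a reaction energy that comes to -2.4 kcal/mol between the separated, relaxed molecules of the two sides. The path was traced from a single initial conformer.

The geometry comes next, beginning with the two ring bonds at C7. The computation shows C6-C7 of length 1.38 Å at the path's start and C7-N1 at 1.36 Å at the path's reactant end. The same two bonds appear as C6-C7 at 1.50 Å in the path's last minimum and C7-N1 at 1.47 Å at the product end, alongside C7-C4 at 1.53 Å at the product end of the path. The remaining pair is C6-C7 at 1.41 Å at the saddle and C7-N1 at 1.38 Å at the saddle point. For the new bond the computed structure shows C7-C4 at 2.13 Å in the transition state. The guess of 2.31 Å for C7-C4 was 0.18 Å too long. The potential was fitted to ωB97M-V in def2-TZVPD. The energy of the separated reactants was raised by four tenths of a kcal/mol, a correction fitted to DFT on steps of this kind.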